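`Cl[C:8]1=[CH:3][CH:7]=[CH:2]C1.O=C[C:5](Cl)=[CH2:6]`

Six carbons make up the ring of reacting atoms at the saddle point: C8, C3, C7 and C2 from the diene `ClC1=CC=CC1`, and C5 and C6 from the alkene `C=C(Cl)C=O`. With labels the whole step is `Cl[C:8]1=[CH:3][CH:7]=[CH:2]C1.O=C[C:5](Cl)=[CH2:6]>>O=C[C@:5]1(Cl)[C@H:2]2C[C@:8](Cl)([CH:3]=[CH:7]2)[CH2:6]1`. Two bonds form. C8-C6 is a new bond between the chlorine-bearing carbon of the diene and the methylene end of the alkene. C2-C5 is a new bond between the other diene terminus and the alkene carbon that carries both chlorine and the aldehyde group. Inside the diene, C8-C3 drops to a single bond and C7-C2 drops to a single bond, while C3-C7 rises to a double bond. In the alkene, C6-C5 drops to a single bond. The product `O=C[C@@]1(Cl)C[C@@]2(Cl)C=C[C@@H]1C2` is a bicycle in which a one-carbon bridge spans the new six-membered carbocycle. The saddle point is the endo one, with the alkene partner s-cis.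

All structures, the saddle point and the minima on both sides, come from a single optimisation level, and the other levels are energies taken on those same structures. As a reader of such results I want to know two things. How far does the barrier of this step differ when another level is put on these structures? And how high is it at each level?

A word on conventions: the level is B3LYP-D3(BJ)/def2-SVP in the gas phase and the energies are given in electronic energy, unless something else is named; a barrier is counted from the separated molecules.

Take the change of basis set alone to begin with: set against B3LYP-D3(BJ)/def2-SVP, B3LYP-D3(BJ)/6-31G(d)//B3LYP-D3(BJ)/def2-SVP moves the barrier, counted from the separated molecules, by 0.1 kcal/mol, which counts as about the same, both in electronic energy in the gas phase. Next, the level that differs in both parts of its name: set against B3LYP-D3(BJ)/def2-SVP, ωB97X-D/def2-TZVP//B3LYP-D3(BJ)/def2-SVP raises the barrier, counted from the separated molecules, by 9.0 kcal/mol, both in electronic energy in the gas phase.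

Now the heights themselves, in the same order: keeping the structures of the saddle point and of the minima on both sides as B3LYP-D3(BJ)/def2-SVP gave them, the barrier in electronic energy above the separated molecules in the gas phase is 5.5 kcal/mol at B3LYP-D3(BJ)/def2-SVP, 5.5 kcal/mol at B3LYP-D3(BJ)/6-31G(d) and 14.5 kcal/mol at ωB97X-D/def2-TZVP.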